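What happens to the bonds of this lactone in this step, and what barrier do two kinds of calculation give for it?

Start with the structures as drawn: `C=[C:1]1[O:6][C:2](=O)[C@:5]1(C)CC#N>>C=[C:1]=[O:6].C[C:5](CC#N)=[C:2]=O`. The step drawn here, read from left to right, is a [2+2] cycloreversion of a 4-alkylidene beta-lactone to two ketenes.

The reactant holds a four-membered ring of three carbons and one oxygen. Take its atoms in turn. C1 bears a methylene end outside the ring through a double bond, and its two ring neighbours are O6 and C5. C2 is the carbonyl carbon of the lactone: it bears its own oxygen through a double bond, and its ring neighbours are O6 and C5 as well. O6 is the ring oxygen, bonded to C1 and C2, and it bears nothing else. C5 is the quaternary carbon of the ring and the stereocentre as drawn: beside C1 and C2 it carries a methyl group and a methylene group that ends in the cyano group.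

Two bonds break, C5-C1 and C2-O6, and these two share no atom. C5-C2 rises to a double bond, and O6-C1 rises to a double bond. The methylene end on C1, the carbonyl oxygen on C2, the methyl group and the cyano-bearing methylene group stay attached as drawn. In the products the ring is gone: C1 bears two double bonds, one to the methylene end and one to O6, and C2 bears two double bonds, one to its oxygen and one to C5, which is no longer a stereocentre.

Geometries from B3LYP-D3(BJ)/def2-SVP; on them electronic energies in the gas phase, barriers from the reactant at its lowest located minimum. The barrier of this step: 48.6 kcal/mol at B3LYP-D3(BJ)/def2-SVP; 44.3 kcal/mol at B3LYP-D3(BJ)/def2-TZVP; the move, -4.3 kcal/mol. In its class, 55 steps computed alike, the same change comes to -4.1 kcal/mol in the median and to between -4.4 kcal/mol and -3.4 kcal/mol in eight of ten: this step lies inside that span. In eight of ten or more of these steps the class's median, added to the barrier at B3LYP-D3(BJ)/def2-SVP, gave the barrier at B3LYP-D3(BJ)/def2-TZVP to within 0.7 kcal/mol: on a next step of the class computed alike allow for that much. For this step too the sum came within the allowance: 44.5 kcal/mol, 0.2 kcal/mol from its barrier at B3LYP-D3(BJ)/def2-TZVP; without the median added the miss is 4.3 kcal/mol; this step is itself among the 55 steps counted.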